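`O=[c:4]1[o:5][n:1][c:2](-[c:6]2ccccc2OC(F)(F)F)[o:7]1>>O=[C:4]=[O:5].FC(F)(F)Oc1cccc[c:6]1[N:1]=[C:2]=[O:7]`

`O=[c:4]1[o:5][n:1][c:2](-[c:6]2ccccc2Cc2ccccc2)[o:7]1>>O=[C:4]=[O:5].c1ccc(Cc2cccc[c:6]2[N:1]=[C:2]=[O:7])cc1`

Read from left to right, both reactions drawn here are of one class: each is a loss of carbon dioxide from a dioxazolone to an isocyanate (the Lossen type).

One group is changed between these two structures: the trifluoromethoxy member carries a trifluoromethoxy group on its benzene ring, and the benzyl member carries a benzyl group at that same position. The rest of each drawing is identical. Each starting material is a benzene ring joined to a five-membered dioxazolone ring. Going round the heterocycle from the carbonyl carbon, the atoms are C4, then O5, N1, C2, O7 and back to C4. The benzene ring is attached through C6, and C6 is bonded to C2.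

In both reactions one bond forms and three break. C6-N1 forms. C6-C2 breaks, so the aryl carbon C6 ends up on nitrogen in place of carbon. N1-O5 breaks and C4-O7 breaks, which opens the heterocycle. C2-O7 rises to a double bond, and O5-C4 rises to a double bond.

The changed group stands on no atom that gains or loses a bond. It sits on the benzene carbon right next to C6. In the trifluoromethoxy member an oxygen links that carbon to the trifluoromethyl unit; in the benzyl member a methylene links it to a second benzene ring. The products are carbon dioxide, built from C4, O5 and the carbonyl oxygen, and an aryl isocyanate, in which N1, C2 and O7 form a chain on C6. That aryl ring still carries the changed group.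

One set of geometries, from the gas phase, serves both media; gaps of 1.0 kcal/mol or less are left uncalled; both members' barriers are counted from the reactant at its lowest located minimum; the barriers are given in electronic energy, all of them at B3LYP-D3(BJ)/def2-SVP. The barriers in the gas phase are 40.1 kcal/mol for the trifluoromethoxy member and 38.3 kcal/mol for the benzyl member: the two lie 1.8 kcal/mol apart, and the benzyl member has the lower barrier. In a conductor-like polarizable continuum model of acetonitrile the barrier is 39.7 kcal/mol for the trifluoromethoxy member and 37.1 kcal/mol for the benzyl member; the benzyl member's is the lower by 2.6 kcal/mol. The change from the gas phase to the conductor-like model of acetonitrile moves the trifluoromethoxy member's barrier by -0.4 kcal/mol and the benzyl member's by -1.2 kcal/mol; with its sign, as the benzyl member's barrier less the trifluoromethoxy member's, the gap reads -1.8 kcal/mol and then -2.6 kcal/mol: a move of 0.8 kcal/mol. Over 269 counted pairs, made of 190 reactions of this class, the median size of a barrier's move is 0.7 kcal/mol, that of a gap's move 0.4 kcal/mol; 0.9 kcal/mol or less is the move of eight gaps in ten; among the 63 pairs with a called gap in the gas phase the order is the same in the conductor-like model of acetonitrile for 51, the other way round for none and too close to call for 12; this pair is one of those counted. Should a further pair of this class come up, carry the gap over from the gas phase to the conductor-like model of acetonitrile unchanged and allow 0.9 kcal/mol, which covers eight cases of ten; against a gap's 0.4 kcal/mol, a barrier's own median move is 0.7 kcal/mol: more, but not twice as much; these numbers leave aside how near the continuum model comes to the truth. With 0.8 kcal/mol, the move of this pair's gap lies within the allowance of 0.9 kcal/mol; the pair's order holds: the benzyl member has the lower barrier in the gas phase and in the conductor-like model of acetonitrile.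

How often such an estimate holds was counted on some computed cases of the class; for further cases it may hold less often.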